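`COC(=O)[C:5]1(C(=O)OC)[CH2:9][N:4]1c1cccc(Cl)c1`

Look at the left-hand molecule before anything else. It holds a three-membered ring made of two carbons and one nitrogen. C5 carries two ester groups, C9 is a methylene with its two hydrogens, and N4 carries a phenyl ring with one chlorine on it. So the three ring atoms bear quite different groups, and you should keep track of which is which. Here is the step as drawn: `COC(=O)[C:5]1(C(=O)OC)[CH2:9][N:4]1c1cccc(Cl)c1>>COC(=O)[C-:5](C(=O)OC)[N+:4](c1cccc(Cl)c1)=[CH2:9]`.

What changes? C5-C9 breaks, and the ring opens. The nitrogen stays bonded to both carbons, and N4-C9 rises to a double bond. On the right, N4 bears a formal plus charge and C5 bears a formal minus charge, still between its two ester groups.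

The step drawn here, read from left to right, is a ring opening of an aziridine to an azomethine ylide.

Now you want to know what this costs. How high is the barrier? And when you say "the barrier", do you mean one number or several? Where does the count start, and what happens to the number when the level of theory changes? Take these in turn, and begin by fixing the convention: barriers are counted from the reactant at its lowest located minimum; unless something else is named they are given in electronic energy, in the gas phase, at ωB97M-V/def2-TZVP//B3LYP-D3(BJ)/def2-SVP.

For this opening, the calculation finds a barrier of 35.2 kcal/mol in electronic energy above the reactant at its lowest located minimum at ωB97M-V/def2-TZVP//B3LYP-D3(BJ)/def2-SVP in the gas phase.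

Where else can the count start? The reactant here is one molecule, and the path has a minimum of its own at its reactant end. Take that minimum as the zero, and the same saddle point stands at a barrier of 34.8 kcal/mol in electronic energy above the minimum at the reactant end of the path at ωB97M-V/def2-TZVP//B3LYP-D3(BJ)/def2-SVP in the gas phase.

Next, keep the structures as they are and change the level. What becomes of the barrier? With the saddle point and the minima on both sides kept as optimised at B3LYP-D3(BJ)/def2-SVP, the barrier in electronic energy above the reactant at its lowest located minimum in the gas phase comes to 28.9 kcal/mol at B3LYP-D3(BJ)/def2-SVP, 29.5 kcal/mol at B3LYP/6-31G(d), 36.4 kcal/mol at M06-2X/6-31G(d), 35.3 kcal/mol at M06-2X/def2-TZVP and 35.2 kcal/mol at ωB97M-V/def2-TZVP.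

Now take these values one at a time, each against the level that produced the geometries. Set against B3LYP-D3(BJ)/def2-SVP, B3LYP/6-31G(d)//B3LYP-D3(BJ)/def2-SVP moves the barrier, counted from the reactant at its lowest located minimum, by 0.6 kcal/mol, which counts as about the same, both in electronic energy in the gas phase. Move along the row, and set against B3LYP-D3(BJ)/def2-SVP, M06-2X/6-31G(d)//B3LYP-D3(BJ)/def2-SVP raises the barrier, counted from the reactant at its lowest located minimum, by 7.5 kcal/mol, both in electronic energy in the gas phase. Set against B3LYP-D3(BJ)/def2-SVP, M06-2X/def2-TZVP//B3LYP-D3(BJ)/def2-SVP raises the barrier, counted from the reactant at its lowest located minimum, by 6.4 kcal/mol, both in electronic energy in the gas phase.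

Where does the step lead? It leads to the right-hand structure, `C=[N+](c1cccc(Cl)c1)[C-](C(=O)OC)C(=O)OC`. The step has a 14.1 kcal/mol reaction energy in electronic energy between the minima at the two ends of the path at ωB97M-V/def2-TZVP//B3LYP-D3(BJ)/def2-SVP in the gas phase. It shows a 7.2 kcal/mol reaction energy in electronic energy between the minima at the two ends of the path at B3LYP-D3(BJ)/def2-SVP in the gas phase.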